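A: On seeing `O=C1NC[C@H]2CN12`, the forecaster thought of a ring-shaped shift of electrons over six atoms in which dihydrogen would be the leaving fragment.

B: Let us read the structures ourselves before going on. What changes?

A: The labelled reaction is `O=[C:7]1[NH:4]C[C@@H]2[N:5]1[CH2:6]2>>[H][H].O=[C:7]=[N:4]C[C@@H]1[N:5]=[CH:6]1`. N4 carries H4, and C6 in the three-membered ring carries H6. Between reactant and products N4-H4 breaks, C6-H6 breaks and C7-N5 breaks, while H4-H6 forms. The products are drawn as `[H][H]` and `O=C=NC[C@H]1C=N1`.

B: Three bonds break against one that forms. The reacting atoms H6, C6, N5, C7, N4 and H4 make a ring of six. What did the forecaster make of the cost?

A: The forecaster reasoned that the two hydrogens would have to approach each other across an awkward geometry while their old bonds were still largely intact. It thought that C6 would be a poor donor of a hydride-like hydrogen. The forecaster expected a barrier above that of a well-aligned shift of the same kind.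

B: And the look of the saddle point?

A: The forecaster pictured the hydrogen transfer as well advanced there, with C6-H6 expected to be stretched and H4-H6 expected to be already short. It reasoned that the bond reorganisation would largely have happened, so the transition state should be late.

B: Then the geometry. Where do the bonds stand in the reactant?

A: The calculation gives C6-H6 at 1.09 Å in the reactant as the data set optimised it, N4-H4 at 1.01 Å and C7-N5 at 1.46 Å.

B: And at the saddle point?

A: There the calculation gives 0.89 Å for H4-H6 and 1.51 Å for C6-H6 and 1.92 Å for C7-N5 and 1.54 Å for N4-H4 at the transition state. For reference, it puts H4-H6 at 0.75 Å in the products as the data set optimised them together.

B: Lengths are one gauge. What about bond orders, and how are they defined?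

A: For the definitions, bond orders are Wiberg bond orders in the IAO basis and charges are IAO charges, at B3LYP-D3(BJ)/def2-SVP on the data set's geometries. On how far each bond has come: H4-H6 has made 52% of its change in bond order at the transition state, and C6-H6 has made 63% of its change in bond order.

B: The other two breaking bonds?

A: For these the calculation finds that C7-N5 has made 57% of its change in bond order, and N4-H4 has made 68% of its change in bond order. As an overall figure, on average the four forming and breaking bonds stand at 60% of their change in bond order, and the calculation gives a synchronicity of 0.94 at the transition state.

B: The drawn products show new double bonds at C6-N5 and C7-N4. Is there a number for those at the saddle point?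

A: The calculation gives a bond order of 1.39 for C6-N5 at the transition state and a bond order of 1.47 for C7-N4.

B: The forecaster spoke of a hydride-like hydrogen. What charges do the two hydrogens carry?

A: In the reactant the calculation finds H6 with a charge of 0.14 e in the reactant as the data set optimised it and H4 with a charge of 0.27 e. At the saddle point it finds H6 with a charge of -0.03 e at the transition state and H4 with a charge of 0.15 e.

B: Now the energies. Under which convention?

A: For all of them, the level is B97-D3/def2-mSVP in the gas phase and the energies are given in electronic energy, unless something else is named; a barrier is counted from the reactant as the data set optimised it. The energies at B97-D3/def2-mSVP are those of the data set of Grambow, Pattanaik and Green; the set checked that the motion of the imaginary mode fits the bonds that change and reports no path followed down from the saddle point; bond orders, charges and any energy named at B3LYP-D3(BJ)/def2-SVP are ours, on the data set's geometries.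

B: How high is the saddle point?

A: The calculation gives a barrier of 85.1 kcal/mol in electronic energy at B97-D3/def2-mSVP in the gas phase (above the reactant as the data set optimised it). Our own single point gives a barrier of 98.0 kcal/mol in electronic energy at B3LYP-D3(BJ)/def2-SVP//B97-D3/def2-mSVP in the gas phase (above the reactant as the data set optimised it).

B: And the two sides against each other?

A: The calculation gives a reaction energy of 43.8 kcal/mol in electronic energy at B97-D3/def2-mSVP in the gas phase (between the two sides as the data set optimised them). For the way back it gives a reverse barrier of 41.4 kcal/mol in electronic energy at B97-D3/def2-mSVP in the gas phase (above the products as the data set optimised them together, as one complex).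

B: Then take the guesses one by one. The barrier?

A: On the height: the blind forecast of 62.0 kcal/mol for the barrier in electronic energy at B97-D3/def2-mSVP in the gas phase (above the reactant as the data set optimised it) came out 23.1 kcal/mol too low.

B: The new bond between the hydrogens?

A: On its length: the blind forecast of 0.98 Å for H4-H6 at the transition state came out 0.09 Å too long, which counts as a hit.

B: The bond from C6 to its hydrogen?

A: On that length: the forecast of 1.45 Å for C6-H6 came out 0.06 Å too short, which counts as a hit.

B: And the place of the saddle point between the two sides?

A: On that: the blind forecast that the transition state would be late holds: this is a late transition state.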